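Read the bonds off this reaction with me: `C[C@@H:7]1[O:3][CH:6]=[C:9]1c1ccc([N+](=O)[O-])cc1>>C/[CH:7]=[C:9](/c1ccc([N+](=O)[O-])cc1)[CH:6]=[O:3]`. O3-C7 breaks. O3-C6 rises to a double bond, C9-C7 rises to a double bond, and C6-C9 drops to a single bond. The reactant is drawn with a four-membered ring, and the product has lost that ring. The nitrophenyl group stands on C9, the methyl group on C7. The step drawn here, read from left to right, is a four-electron ring opening of a 2H-oxete.

So what do you want to know? How high is the saddle point between these two structures? And when somebody quotes the barrier, which number is meant: which kind of energy, which level, which medium? Keep those questions open while we walk through them.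

We need a home base. From here on, energies are given in electronic energy at ωB97M-V/def2-TZVP//B3LYP-D3(BJ)/def2-SVP in the gas phase, unless something else is named, and a barrier is counted from the minimum at the reactant end of the path. The calculation gives a barrier of 31.3 kcal/mol in electronic energy above the minimum at the reactant end of the path at ωB97M-V/def2-TZVP//B3LYP-D3(BJ)/def2-SVP in the gas phase.

Now walk along the kinds of energy, starting from that bare electronic number. Take zero-point energy: you get a barrier of 29.4 kcal/mol in electronic energy with zero-point energy above the minimum at the reactant end of the path at ωB97M-V/def2-TZVP//B3LYP-D3(BJ)/def2-SVP in the gas phase. Enthalpy comes next, with a barrier of 29.4 kcal/mol in enthalpy above the minimum at the reactant end of the path at ωB97M-V/def2-TZVP//B3LYP-D3(BJ)/def2-SVP in the gas phase. What about free energy? The harmonic treatment gives a barrier of 29.5 kcal/mol in free energy (harmonic, 1 atm) above the minimum at the reactant end of the path at ωB97M-V/def2-TZVP//B3LYP-D3(BJ)/def2-SVP in the gas phase. The treatment of low modes gives a barrier of 29.4 kcal/mol in free energy (low modes after Grimme, 1 atm) above the minimum at the reactant end of the path at ωB97M-V/def2-TZVP//B3LYP-D3(BJ)/def2-SVP in the gas phase.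

The standard state comes next. The standard state of a free energy for a dissolved species is the fixed reference concentration at which that free energy is quoted. Quoted that way, the harmonic version is a barrier of 29.5 kcal/mol in free energy (harmonic, 1 M) above the minimum at the reactant end of the path at ωB97M-V/def2-TZVP//B3LYP-D3(BJ)/def2-SVP in the gas phase. The low-mode version is a barrier of 29.4 kcal/mol in free energy (low modes after Grimme, 1 M) above the minimum at the reactant end of the path at ωB97M-V/def2-TZVP//B3LYP-D3(BJ)/def2-SVP in the gas phase.

You can follow this walk as shifts too: going from electronic energy to enthalpy at B3LYP-D3(BJ)/def2-SVP in the gas phase lowers the barrier, counted from the minimum at the reactant end of the path, by 1.9 kcal/mol. Likewise, going from electronic energy to free energy (low modes after Grimme, 1 atm) at B3LYP-D3(BJ)/def2-SVP in the gas phase lowers the barrier, counted from the minimum at the reactant end of the path, by 1.8 kcal/mol.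

Now hold the geometries still and change the level. With the saddle point and the minima on both sides kept as optimised at B3LYP-D3(BJ)/def2-SVP, the barrier in electronic energy above the minimum at the reactant end of the path in the gas phase comes to 27.6 kcal/mol at B3LYP-D3(BJ)/def2-SVP, 34.7 kcal/mol at M06-2X/6-31G(d), 31.7 kcal/mol at PBE0-D3(BJ)/def2-SVP, 32.9 kcal/mol at ωB97X-D/def2-SVP and 31.3 kcal/mol at ωB97M-V/def2-TZVP. How does each stand against the geometry's own level? Take them one at a time: in electronic energy in the gas phase, the change from B3LYP-D3(BJ)/def2-SVP to M06-2X/6-31G(d)//B3LYP-D3(BJ)/def2-SVP raises the barrier, counted from the minimum at the reactant end of the path, by 7.1 kcal/mol. Next, in electronic energy in the gas phase, the change from B3LYP-D3(BJ)/def2-SVP to PBE0-D3(BJ)/def2-SVP//B3LYP-D3(BJ)/def2-SVP raises the barrier, counted from the minimum at the reactant end of the path, by 4.1 kcal/mol. Then, in electronic energy in the gas phase, the change from B3LYP-D3(BJ)/def2-SVP to ωB97X-D/def2-SVP//B3LYP-D3(BJ)/def2-SVP raises the barrier, counted from the minimum at the reactant end of the path, by 5.3 kcal/mol.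

What about a continuum around the molecule? For acetonitrile, going from the gas phase to a conductor-like polarizable continuum model of acetonitrile at B3LYP-D3(BJ)/def2-SVP, in electronic energy, lowers the barrier, counted from the minimum at the reactant end of the path, by 2.1 kcal/mol. With the second acetonitrile model, going from the gas phase to the SMD (solvation model based on density) continuum model of acetonitrile at B3LYP-D3(BJ)/def2-SVP, in electronic energy, lowers the barrier, counted from the minimum at the reactant end of the path, by 2.1 kcal/mol. For toluene, going from the gas phase to a conductor-like polarizable continuum model of toluene at B3LYP-D3(BJ)/def2-SVP, in electronic energy, lowers the barrier, counted from the minimum at the reactant end of the path, by 1.1 kcal/mol.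

Where does the step lead? The path shows a -19.7 kcal/mol reaction energy in electronic energy between the minima at the two ends of the path at B3LYP-D3(BJ)/def2-SVP in the gas phase. The step has a -17.9 kcal/mol reaction energy in electronic energy between the minima at the two ends of the path at ωB97M-V/def2-TZVP//B3LYP-D3(BJ)/def2-SVP in the gas phase.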